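The forecaster had before it the two reactants, `[CH2:5]=[NH:8]` and `C=[CH:4][C:3](N)([OH:2])C(C)O`, the two products, `C=[CH:4][CH2:5][NH2:8]` and `CC(O)[C:3](N)=[O:2]`, and the list of bonds that change. It had no geometry, no energy and no bond order. The drawn structures show this much. In the reactants H2 sits on O2, and C3 bears O2, an amino group, a hydroxyethyl group and the vinyl carbon C4. In the products C4 is bonded to C5 of the former imine, the former H2 is bonded to N8, and C3 is a carbonyl carbon with its amino group retained. C5-C4 forms and N8-H2 forms. C3-C4 breaks and O2-H2 breaks. C3-O2 rises to a double bond, and C5-N8 drops to a single bond. The reacting atoms O2, C3, C4, C5, N8 and H2 form a ring of six atoms at the transition state.

From these structures the forecaster reasoned that the groups around the reacting atoms all push toward the products. It reasoned that the new carbonyl on C3 would be that of an amide, and it expected the amino nitrogen to stabilise that carbonyl strongly. The forecaster concluded that the product side should lie much below the reactants in energy. The forecaster inferred that the transition state would therefore be early. It expected the new C5-C4 contact to be still long there, and it expected H2 to be only partly removed from O2. On the barrier, the forecaster argued that the small imine should take up the carbon and the proton readily. It thought that this, with the formation of the amide, should keep the barrier down, while it expected the cleavage of a carbon-carbon bond to keep it from being small.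

The energies are electronic energies at B3LYP-D3/TZVP in the gas phase, each side as the set optimised it, each molecule on its own: the energies and the saddle point come from the RGD1 data set, which assigned the saddle point to this reaction with a trained classifier and reports no path followed from it at a DFT level. Ours are the bond orders (Wiberg, IAO basis) and the IAO charges, at B3LYP-D3(BJ)/def2-SVP on the set's geometries.

The geometry of the saddle point comes next, beginning with the new carbon-carbon contact. The optimised structure has a C5-C4 distance of 1.93 Å at the transition state. On this length, the forecast of 2.25 Å for C5-C4 is 0.32 Å longer than the calculated value. The carbon-carbon bond that breaks appears with a C3-C4 distance of 1.72 Å. For the proton, the same structure shows an O2-H2 distance of 1.54 Å and an N8-H2 distance of 1.06 Å. The forecast of 1.12 Å for O2-H2 is 0.42 Å shorter than the calculated value.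

The bond orders describe the same picture in another measure. On the two bonds to H2: O2-H2 has made 80% of its change in bond order, and N8-H2 has made 78% of its change in bond order. On the two carbon-carbon bonds: C5-C4 has made 52% of its change in bond order, and C3-C4 has made 26% of its change in bond order. Between the two pairs, at the transition state, O2-H2 is further along than C5-C4, and at the transition state, C3-C4 is less advanced than N8-H2. The two bonds that only change their order stand at a bond order of 1.25 for C3-O2 at the transition state and a bond order of 1.35 for C5-N8. Over all four, the four forming and breaking bonds have made 59% of their change in bond order on average, and the analysis assigns a synchronicity of 0.77 at the transition state. As to where the saddle point lies between the two sides, the blind forecast that the transition state would be early does not hold: the saddle point is central.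

The energies remain. The comparison of the two sides yields a reaction energy that comes to -28.2 kcal/mol. For the back reaction there is a reverse barrier above the separate products that comes to 72.2 kcal/mol. In the forward direction the calculation finds a barrier above the separate reactants that comes to 44.0 kcal/mol. Against that figure, the blind forecast of 24.0 kcal/mol for the barrier lies 20.0 kcal/mol under the calculated value.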